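In the reaction `O[C@@H]1[C@@H]2[O:7][C@@H:5]2[CH2:1]1>>O[C@H]([C@@H]1[O+:7]=[C-:5]1)[CH3:1]`, C5 carries H5 and O7 and is bonded to the methylene carbon C1 and to a ring carbon that also bears O7 and one hydrogen. C1 carries two hydrogens, and its other carbon neighbour bears the hydroxyl group; that carbon stands across the four-membered ring from C5. A class means here the same pattern of bonds that form, break or change their order, between the same elements; its members are steps of two public data sets, computed anew. The reactant is a bicycle in which a four-membered carbon ring and a three-membered epoxide ring share one carbon-carbon bond, and C5 is one of the two carbons of that shared bond. Reactant and product are isomers, each with four carbons and two oxygens. In the step, C5-H5 breaks and C1-H5 forms, so H5 passes from C5 to the adjacent carbon C1. C1-C5 breaks in the same step, and this opens the four-membered ring. C5-O7 rises to a double bond. At the saddle point, C1, C5 and H5 form a ring of three atoms, and C5-O7 lies outside it. The hydroxyl group stays on its carbon, and the second epoxide carbon keeps its bonds to C5 and O7 as drawn. In the product, C1 is a new methyl group on the hydroxyl-bearing carbon, which now stands outside the ring as a substituent of the three-membered ring. C5 bears no hydrogen, has two neighbours, O7 and the ring carbon, and carries a formal negative charge; O7 carries a formal positive charge. Barriers from the minimum at the reactant end of the path, in electronic energy, in the gas phase, on geometries optimised at B3LYP-D3(BJ)/def2-SVP. 68.2 kcal/mol at B3LYP/def2-SVP, 67.6 kcal/mol at B3LYP-D3(BJ)/def2-SVP: this step's barrier moves by -0.6 kcal/mol between the two. That move has a median of -0.3 kcal/mol in its class (223 steps computed alike) and runs from -0.6 kcal/mol to +0.2 kcal/mol in eight of ten: this step lies at the lower edge of that span. Between B3LYP/def2-SVP and B3LYP-D3(BJ)/def2-SVP the class's median move is small, -0.3 kcal/mol: on a next step of this class computed alike it is the allowance that counts: 0.5 kcal/mol around the barrier at B3LYP/def2-SVP with the median added, as in eight of ten or more of these steps. For this step too the sum came within the allowance: 67.9 kcal/mol, 0.3 kcal/mol from its barrier at B3LYP-D3(BJ)/def2-SVP; taken as it is, the barrier at B3LYP/def2-SVP misses that at B3LYP-D3(BJ)/def2-SVP by 0.6 kcal/mol; this step is itself among the 223 steps counted.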